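Student: What happens, bond by bond, in this reaction: `C=C[C:2]#[N+:7][O-:5].CN(C)C(=O)[C:8]#[N:4]>>C=C[c:2]1[n:7][o:5][c:8](C(=O)N(C)C)[n:4]1`?

Tutor: Let us start with the bonds. Two have to be made, C2-N4 and O5-C8, and none has to break outright. Now read the left side. In `C=C[C:2]#[N+:7][O-:5]` the atoms C2, N7 and O5 stand in a row: C2 is triple-bonded to N7, N7 carries the positive charge, O5 carries the negative charge, and a vinyl group sits on C2. In `CN(C)C(=O)[C:8]#[N:4]` C8 is triple-bonded to N4, and C8 carries the dimethylamide group. The partner with the dimethylamide group brings two atoms to the new ring, C8 and N4, and the other partner brings three, C2, N7 and O5. The new bonds tie C2 to N4 and O5 to C8, so a ring closes. The right side, `C=C[c:2]1[n:7][o:5][c:8](C(=O)N(C)C)[n:4]1`, has a five-membered ring, with the dimethylamide group on C8 and the vinyl group on C2. C2-N7 and N4-C8, triple on the left, are ring bonds on the right.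

As drawn, from left to right, this step is a 1,3-dipolar cycloaddition of a nitrile oxide to a nitrile.

Now we walk the path from the reactant end towards the product end, and we keep our eyes on the four atoms C2, N4, O5 and C8. One convention for the numbers: unless something else is named, an energy here is an electronic energy at B3LYP-D3(BJ)/def2-SVP in the gas phase, and a barrier is counted from the complex of the two partners. The bond orders are of Wiberg's kind, in the IAO basis.

Watch C2-N4 and O5-C8 in the calculation: at 1% of the stretch of the path in which the bonds change the electronic energy at B3LYP-D3(BJ)/def2-SVP in the gas phase is 9.4 kcal/mol above the complex of the two partners, with C2-N4 at 2.37 Å (bond order 0.07), O5-C8 at 2.54 Å (0.06).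

How high is the top of the climb? The calculation gives a 16.5 kcal/mol barrier in electronic energy above the complex of the two partners at B3LYP-D3(BJ)/def2-SVP in the gas phase. Beside it stands an 18.6 kcal/mol barrier in electronic energy above the complex of the two partners at ωB97M-V/def2-TZVP//B3LYP-D3(BJ)/def2-SVP in the gas phase.

Where on the path does the transition state lie? The transition state lies at 31% of the stretch of the path in which the bonds change.

How far have the two forming bonds come at that point? The two forming bonds have made 23% of their change in bond order at the transition state, on average: by that measure (under 40% early, over 60% late) it is early; where it lies on the way, in per cent of the stretch, is another measure.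

Do C2-N4 and O5-C8 change together or one after the other? Along the path C2-N4 changes before O5-C8. Along the path the bonds change in one stage. For the marks along the way, C2-N4 is half changed at 46% of the stretch of the path in which the bonds change, and O5-C8 is half changed at 68% of that stretch.

Look again at C2-N4 and O5-C8 on the computed path: at 74% of the stretch of the path in which the bonds change the electronic energy at B3LYP-D3(BJ)/def2-SVP in the gas phase is 11.3 kcal/mol below the complex of the two partners, with C2-N4 at 1.46 Å (bond order 1.03), O5-C8 at 1.83 Å (0.66).

The point at 74% of that stretch is not the path's end: its energy stands 32.0 kcal/mol above the minimum at the product end of the path. The calculation finds a reaction energy in electronic energy between the minima at the two ends of the path at B3LYP-D3(BJ)/def2-SVP in the gas phase that comes to -43.3 kcal/mol.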